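Which bonds have to be made and which have to be broken to get from the left side to the right side of `C[O:8][C:1][CH3:7]>>C[O:8][CH:1]=[CH2:7]`?

The bond to make is H7-C1, and the bond to break is H7-C7. As drawn, from left to right, this step is a 1,2-shift of hydrogen in a singlet carbene. On the left stands methylmethoxycarbene. Its carbene carbon, C1, carries two neighbours and no hydrogen: O8 of the methoxy group, and C7, the carbon of a methyl group. H7 is one of the three hydrogens on C7. O8 links C1 to a methyl carbon that carries no label. On the right stands methyl vinyl ether. In this molecule C1 is the vinyl carbon that bears O8 and the former H7, and C7 is a methylene end with two hydrogens. C7-C1 rises to a double bond.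

Only the level of the energy changes: the geometries are those of B3LYP-D3(BJ)/def2-SVP; all energies are electronic energies in the gas phase; each reaction energy is taken between the reactant and the product, each at its lowest located minimum. This step's reaction energy is -49.2 kcal/mol at M06-2X/def2-TZVP and -46.7 kcal/mol at ωB97M-V/def2-TZVP: the reaction energy shifts by +2.5 kcal/mol. Among the 117 steps counted for this class, the median shift is +2.5 kcal/mol and eight of ten fall between +1.8 kcal/mol and +3.1 kcal/mol; among those counted, this step lies inside that span. With a further step of this class in hand, add 2.5 kcal/mol to the value at M06-2X/def2-TZVP, and the result estimates its reaction energy at ωB97M-V/def2-TZVP, with a margin of 0.7 kcal/mol, as far as that span reaches from the median; the margin tells how well the one level can stand in for the other in this class, not how accurate either is. Worked on this step, -49.2 kcal/mol plus 2.5 kcal/mol makes -46.7 kcal/mol: the value at ωB97M-V/def2-TZVP, to the tenth.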